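`C[C:6](C)=[N+:4]=[N-:5].O=[C:8](O)[OH:9]`

Note to self: start from the drawings. Two methyl groups sit on C6, the carbon double-bonded to N4; N4 has the formal positive charge and the terminal N5 the negative one. On the other molecule, C8 carries a carbonyl oxygen, a hydroxyl group and O9, itself the oxygen of a second hydroxyl group. The step as drawn: `C[C:6](C)=[N+:4]=[N-:5].O=[C:8](O)[OH:9]>>C[C:6](C)(/[N:4]=[N:5]\[C:8](=O)O)[OH:9]`. Across the arrow, C8-N5 forms, C6-O9 forms, C8-O9 breaks and C6-N4 drops to a single bond. So O9 ends up on C6 next to the two methyl groups and N4, while C8 keeps its carbonyl oxygen and its other hydroxyl group and takes on N5.

The saddle point and the minima on both sides were optimised at B3LYP-D3(BJ)/def2-SVP in the gas phase; each further level below is a single point on those geometries. How high does the saddle point stand above the separated molecules, and how far apart do the levels place it? What does the dispersion term contribute? Barriers are counted from the separated molecules; unless something else is named they are given in electronic energy, in the gas phase, at B3LYP-D3(BJ)/def2-SVP. Start with the level of the geometry: the calculation finds a 45.3 kcal/mol barrier in electronic energy above the separated molecules at B3LYP-D3(BJ)/def2-SVP in the gas phase. With the same basis set and the dispersion term left off, as a single point on the same geometries, the result is a 51.2 kcal/mol barrier in electronic energy above the separated molecules at B3LYP/def2-SVP//B3LYP-D3(BJ)/def2-SVP in the gas phase. At B3LYP-D3(BJ)/def2-SVP, in electronic energy, the D3(BJ) dispersion term lowers the barrier, counted from the separated molecules, by 5.9 kcal/mol. The third level pairs a different functional with a different basis set, and as a single point on the same geometries it gives a 44.1 kcal/mol barrier in electronic energy above the separated molecules at ωB97M-V/def2-TZVP//B3LYP-D3(BJ)/def2-SVP in the gas phase. Set against B3LYP-D3(BJ)/def2-SVP, ωB97M-V/def2-TZVP//B3LYP-D3(BJ)/def2-SVP lowers the barrier, counted from the separated molecules, by 1.2 kcal/mol, both in electronic energy in the gas phase.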